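I write down `O=c1[nH][n:7][cH:9][nH]1>>O=c1[nH][nH:7][c-:9][nH+]1` and call it the first reaction; I write down `C[C:1](C)=[C:2](N)[CH2:10][CH:11]=O>>C[C:1]1(C)[C:2](N)([CH:11]=O)[CH2:10]1` and call it the second reaction. Which of the two has the higher barrier, the hydrogen shift from carbon to nitrogen in a five-membered ring or the formyl shift that closes a three-membered ring, in electronic energy and again in free energy?

I start with the ring molecule, `O=c1[nH][n:7][cH:9][nH]1`. I walk round it. Five atoms make the ring: two carbons and three nitrogens. One carbon is a carbonyl carbon, with its oxygen outside the ring. On each side of it sits a nitrogen that bears a hydrogen. One of these nitrogens is bonded on to N7. N7 bears no hydrogen at the start. N7 is bonded to C9. C9 bears H9. C9 is bonded to the other hydrogen-bearing nitrogen, and that completes the circle. I count the bonds to hydrogen: two on nitrogen, one on carbon, three in all.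

Now the change. C9-H9 breaks. N7-H9 forms. C9 and N7 are direct neighbours in the ring. H9 goes from one atom to the atom next to it. I look at the product, `O=c1[nH][nH:7][c-:9][nH+]1`. N7 now bears the former H9. All three ring nitrogens bear a hydrogen. C9 bears none. C9 is drawn with a formal negative charge, and the nitrogen on its other side, the one bonded to the carbonyl carbon, is drawn with a formal positive charge. The reactant had no formal charge anywhere. The ring is still five atoms. The carbonyl group is still there. The count of bonds to hydrogen is again three, all of them now on nitrogen.

I turn to the chain, `C[C:1](C)=[C:2](N)[CH2:10][CH:11]=O`. No ring here. C1 bears two methyl groups. C1 is double-bonded to C2. C2 bears an amino group. C2 also bears the methylene carbon C10. C10 is bonded to C11, the carbon of an aldehyde group. I count the bonds to hydrogen: six in the methyl groups, two in the amino group, two on C10, one on C11. Eleven.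

The change. C10-C11 breaks. C2-C11 forms. The formyl group leaves C10 and lands on C2, the atom next door. C10-C1 forms. C2-C1 drops to a single bond. I check the product, `C[C:1]1(C)[C:2](N)([CH:11]=O)[CH2:10]1`. C1, C2 and C10 are now bonded each to each: a ring of three carbons. C1 keeps its two methyl groups. C2 keeps its amino group and has the formyl group in addition. C10 is still a methylene, now a ring member. Every hydrogen stays on the atom that bore it at the start. At the saddle point the reacting atoms C1, C2, C10 and C11 form a ring of four atoms.

I put the drawings side by side. Each reaction keeps all its atoms and only rearranges them. Each has a group that hops to the neighbouring atom. Each has a carbonyl group whose carbon-oxygen double bond is drawn the same on both sides of the arrow. The differences are many. One product is drawn with a pair of formal charges; the other product has none. One molecule is a ring throughout; the other starts open and ends with a ring. One breaks one bond and forms one; the other breaks one and forms two. The ring molecule has three nitrogens, the chain has one. The migrating thing is a single hydrogen in one and a formyl group in the other.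

Read off the two lists of changing bonds, in the first reaction a hydrogen is among the atoms whose bonds form or break, in the second reaction none is; both start from one molecule and end as one. All barriers here stand at ωB97M-V/def2-TZVP on geometries from B3LYP-D3(BJ)/def2-SVP in the gas phase; each barrier is counted from the minimum at the reactant end of the path. A frequency calculation at B3LYP-D3(BJ)/def2-SVP gives the zero-point and thermal terms; the temperature is 298.15 K. The barrier of the first reaction, kind by kind, in kcal/mol: 66.0 (electronic energy), 62.6 (with zero-point energy), 62.5 (enthalpy), 62.6 (free energy, harmonic, 1 atm), 62.6 (free energy, low modes after Grimme, 1 M). The barrier of the second reaction, kind by kind, in kcal/mol: 66.7 (electronic energy), 64.8 (with zero-point energy), 64.1 (enthalpy), 66.7 (free energy, harmonic, 1 atm), 66.0 (free energy, low modes after Grimme, 1 M). Moving the standard state from 1 atm to 1 M leaves both free-energy barriers as they are: in each reaction one species goes in and one saddle point comes out. Apart from the standard state, the last step moves the first reaction's barrier by 0.0 and the second's by -0.7 kcal/mol: the low modes' treatment after Grimme.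

Hydrogen shift against formyl shift: in electronic energy the two barriers lie within 1.0 kcal/mol of each other; in free energy (low modes after Grimme, 1 M) the second reaction's is the higher by 3.4 kcal/mol. I set the ring with its moving hydrogen beside the chain with its moving formyl group, and the calculation finds that zero-point energy shifts the first reaction's barrier by -3.4 and the second reaction's by -1.9 kcal/mol; 1.5 kcal/mol lies between the two steps, and the lower one is the first reaction's. Now the bonds to hydrogen, counted off the drawings: the first reaction has three modes above 2,500 cm-1 in the reactant and two at the saddle point; the second has eleven and eleven; in both the first count equals the number of bonds to hydrogen atoms. C9-H9 is the bond to hydrogen that breaks, and the modes above 2,500 cm-1 move the first reaction's barrier by -4.7 and the second's by 0.0 kcal/mol: the first reaction's part is the lower by 4.7 kcal/mol; all other modes together move the first's by +1.3 and the second's by -1.9 kcal/mol. One reaction moves a hydrogen, the other moves a formyl group, and the zero-point step is the lower where a hydrogen is among the atoms whose bonds form or break, as in 79 of 100 pairs of this kind. The modes above 2,500 cm-1 are the stretches of the bonds to hydrogen; in the first reaction the one such bond that breaks has no stretch of that kind at the saddle point: it has become the motion over the barrier, which carries no zero-point energy: so the first reaction's barrier with zero-point energy falls. Among hydrogen shifts from carbon to nitrogen, -3.4 kcal/mol is the first reaction's zero-point step; the 624 reactions from one molecule, where a hydrogen goes from carbon to nitrogen, have a median of -3.9, with the first tenth at -4.9 and the last at -3.1 kcal/mol: it lies between the two tenths. On the side of the formyl shift, the second reaction's zero-point step, -1.9 kcal/mol, lies between the first and the last tenth of the 2,894 reactions from one molecule with no hydrogen among the atoms whose bonds form or break, whose changing bonds close a ring of four: median -1.9, first and last tenth -3.3 and -0.8 kcal/mol.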